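Diazomethane, `[CH2:6]=[N+:8]=[N-:9]`, is a chain of three atoms. C6 carries two hydrogens and a double bond to N8, N8 bears the formal positive charge and a second double bond to N9, and N9 bears the formal negative charge. Its partner `CC(C)(C)O/[CH:2]=[CH:5]\C` has a carbon-carbon double bond between C2 and C5. C2 carries one hydrogen and the oxygen of the tert-butoxy group. C5 carries one hydrogen and a methyl group. As drawn, the oxygen and the methyl group stand on the same side of that double bond.

Which end of the chain meets which end of the alkene? Two pairings exist. One pairing, the tert-butoxy-bearing carbon at carbon path, is `[CH2:6]=[N+:8]=[N-:9].CC(C)(C)O/[CH:2]=[CH:5]\C>>CC(C)(C)O[C@H:2]1[CH2:6][N:8]=[N:9][C@H:5]1C`. In it C6-C2 and N9-C5 form. The other pairing, the tert-butoxy-bearing carbon at nitrogen path, is `[CH2:6]=[N+:8]=[N-:9].CC(C)(C)O/[CH:2]=[CH:5]\C>>CC(C)(C)O[C@@H:2]1[N:9]=[N:8][CH2:6][C@@H:5]1C`. In it C6-C5 and N9-C2 form. On both paths C6-N8 drops to a single bond and C2-C5 drops to a single bond. On both, the two new bonds close a five-membered ring of C2, C5, C6, N8 and N9, with a double bond between N8 and N9.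

Which pairing should have the lower barrier, judging from the structures alone? The forecaster reasoned that the oxygen lone pair would push density onto C5 and leave C2 the partially positive end. It reasoned that the filled orbital of the alkene would be the one to meet the empty orbital of the dipole. It thought that this empty orbital would have its largest lobe on C6. The forecaster judged that the best orbital matching would join C6 to C5 and N9 to C2. It argued that the nitrogen end would carry the negative character and should attack C2. The forecaster thought that the tert-butoxy group would meet the slender terminal nitrogen more easily than the methylene end with its two hydrogens. The forecaster expected that the tert-butoxy-bearing carbon at nitrogen path would have the lower barrier.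

What follows is electronic energy at ωB97M-V/def2-TZVP on geometries from B3LYP-D3(BJ)/def2-SVP in the gas phase, with each barrier counted from the separated molecules, wherever nothing else is named. The blind forecast that the tert-butoxy-bearing carbon at nitrogen path would have the lower barrier does not hold: the barrier in electronic energy above the separated molecules at ωB97M-V/def2-TZVP//B3LYP-D3(BJ)/def2-SVP in the gas phase on the tert-butoxy-bearing carbon at nitrogen path, 20.4 kcal/mol, and that on the tert-butoxy-bearing carbon at carbon path, 21.1 kcal/mol, are about the same.

The next question concerns the new bonds at the two saddle points. Bond orders are Wiberg bond orders in the IAO basis, at B3LYP-D3(BJ)/def2-SVP. How far has each new bond come? Take the pairing of C6 with C2 and N9 with C5. C6-C2 has made 36% of its change in bond order at the transition state of the tert-butoxy-bearing carbon at carbon path, and N9-C5 has made 31% of its change in bond order. C6-C2 and N9-C5 are about equally far along at the transition state of the tert-butoxy-bearing carbon at carbon path. Now take the pairing of C6 with C5 and N9 with C2. C6-C5 has made 37% of its change in bond order at the transition state of the tert-butoxy-bearing carbon at nitrogen path, and N9-C2 has made 28% of its change in bond order.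

How far apart do the two barriers stand? The barrier in electronic energy above the separated molecules at ωB97M-V/def2-TZVP//B3LYP-D3(BJ)/def2-SVP in the gas phase of the tert-butoxy-bearing carbon at carbon path and that of the tert-butoxy-bearing carbon at nitrogen path lie 0.7 kcal/mol apart, which counts as about the same. The tert-butoxy-bearing carbon at nitrogen path and the tert-butoxy-bearing carbon at carbon path lie too close to name a winner.

Where on the path do the two saddle points lie? The transition state is early in both paths. Set beside each other, the two saddle points can be read for their overall progress. The mean share of their change in bond order that the two forming bonds have made at the transition state of the tert-butoxy-bearing carbon at nitrogen path, 32%, and that at the transition state of the tert-butoxy-bearing carbon at carbon path, 34%, are about the same. On the balance between the two new bonds, the synchronicity at the transition state of the tert-butoxy-bearing carbon at nitrogen path, 0.87, is smaller than that at the transition state of the tert-butoxy-bearing carbon at carbon path, 0.93.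

The two products are isomers, with the same five ring atoms joined in a different order. What does the calculation give for them? The reaction energy in electronic energy between the separate, relaxed molecules of the two sides at ωB97M-V/def2-TZVP//B3LYP-D3(BJ)/def2-SVP in the gas phase on the tert-butoxy-bearing carbon at carbon path, -37.0 kcal/mol, is higher than that on the tert-butoxy-bearing carbon at nitrogen path, -38.1 kcal/mol.

For the barriers a second pair of numbers exists. The barrier in electronic energy above the separated molecules at B3LYP-D3(BJ)/def2-SVP in the gas phase on the tert-butoxy-bearing carbon at nitrogen path, 16.2 kcal/mol, is lower than that on the tert-butoxy-bearing carbon at carbon path, 17.5 kcal/mol.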